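The question is which bonds change in `COc1ccc([C:6]2=[C:8](C)[CH2:5][C:1](=[O:9])[CH2:3]2)cc1>>COc1ccc([C:6]([C:8](C)=[CH2:5])=[CH2:3])cc1.[C-:1]#[O+:9]` and how the barrier of this step is stated. The carbonyl carbon C1 bears O9 and stands between two methylene carbons, C3 and C5. C3 is bonded to C6 and C5 is bonded to C8, and C6 and C8 share the double bond of the ring. C6 carries the methoxyphenyl group, whose methoxy group stands para to the ring bond, and C8 carries a methyl group. C1, C3, C5, C6 and C8 make up a five-membered ring. C1 has O9 and its two ring neighbours as its only partners, and C6 and C8 carry no hydrogen.

As drawn, from left to right, this step is a cheletropic loss of carbon monoxide from a cyclic ketone to a diene.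

Two bonds break, C5-C1 and C3-C1, and these are the two bonds that hold C1 in the ring. With both of them gone the ring is open, and C1 departs with O9 as a separate molecule. The left side of the reaction has one molecule and the right side has two, and all atoms of the reactant are found in these two products. In carbon monoxide, C1-O9 rises to a triple bond, drawn with a formal negative charge on C1 and a formal positive charge on O9. In the diene product, C5-C8 rises to a double bond, C6-C3 rises to a double bond, and C8-C6 drops to a single bond. C3 and C5 are now methylene ends of a diene, each still bearing its two hydrogens. No bond joins two atoms that were unbonded in the reactant, and no bond to hydrogen changes.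

B3LYP-D3(BJ)/def2-SVP for energies, geometries and harmonic frequencies alike, an ideal gas at 298.15 K and 1 atm; in this class one molecule passes through the saddle point, and barriers count from the reactant at its lowest located minimum. From electronic to Gibbs free energy a barrier adds three changes: zero-point energy, thermal enthalpy, and entropy times minus the temperature. A correction of -2.9 kcal/mol leads from 56.5 kcal/mol in electronic energy to 53.6 kcal/mol in free energy. By itself the entropy term is -0.9 kcal/mol: on one molecule's way to the saddle point, translation and nearly all rotation stay as they were. Over 383 counted reactions of the class: a median of -3.0 kcal/mol, -3.6 kcal/mol to -2.4 kcal/mol for four in five; here it lies inside that range. Taking 3.0 kcal/mol off the electronic barrier of each of these reactions gave the one in free energy to within 0.6 kcal/mol in at least four cases in five: the margin to keep. What the median correction gives here, 53.5 kcal/mol, misses the computed 53.6 kcal/mol by 0.1 kcal/mol: inside the margin.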